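In the reaction `C=C[N:9]=[N+:1]=[N-:5].C[C:3](C1CC1)=[CH2:6]>>C=C[N:9]1[N:1]=[N:5][CH2:6][C@:3]1(C)C1CC1`, the azide nitrogen N9 carries a vinyl group, its neighbour N1 is the central nitrogen and N5 is the open end of the chain. On the alkene, C3 carries a methyl group and a cyclopropyl group, while C6 is an unsubstituted methylene end. Two bonds form: N9-C3 joins the substituted alkene carbon to the nitrogen that bears the vinyl group, and N5-C6 joins the open end of the azide to the methylene end. N9-N1 drops to a single bond, and C3-C6 drops to a single bond. In the product, N9, N1, N5, C6 and C3 make up one ring. The step drawn here, read from left to right, is a 1,3-dipolar cycloaddition of an azide to an alkene. At the saddle point the reacting atoms form a ring of five atoms. This saddle point and the minima on both sides were optimised at B3LYP-D3(BJ)/def2-SVP; every other level is a single point on those geometries. How high is the barrier at each level, how far does it differ from the value at the level of the geometry, and what reaction energy goes with it? The setting, unless another is named: electronic energy, B3LYP-D3(BJ)/def2-SVP, the gas phase, with a barrier measured from the separated molecules. The calculation gives a 12.8 kcal/mol barrier in electronic energy above the separated molecules at B3LYP-D3(BJ)/def2-SVP in the gas phase. For the two sides of the reaction, the step has a -27.3 kcal/mol reaction energy in electronic energy between the separate, relaxed molecules of the two sides at B3LYP-D3(BJ)/def2-SVP in the gas phase. A change of basis set alone makes up the first single point, which yields a 16.8 kcal/mol barrier in electronic energy above the separated molecules at B3LYP-D3(BJ)/def2-TZVP//B3LYP-D3(BJ)/def2-SVP in the gas phase. Its reaction energy is a -20.5 kcal/mol reaction energy in electronic energy between the separate, relaxed molecules of the two sides at B3LYP-D3(BJ)/def2-TZVP//B3LYP-D3(BJ)/def2-SVP in the gas phase. Going from B3LYP-D3(BJ)/def2-SVP to B3LYP-D3(BJ)/def2-TZVP//B3LYP-D3(BJ)/def2-SVP, in electronic energy in the gas phase, raises the barrier, counted from the separated molecules, by 4.0 kcal/mol. The second single point yields a 19.2 kcal/mol barrier in electronic energy above the separated molecules at B3LYP/6-31G(d)//B3LYP-D3(BJ)/def2-SVP in the gas phase. Its reaction energy comes to a -20.6 kcal/mol reaction energy in electronic energy between the separate, relaxed molecules of the two sides at B3LYP/6-31G(d)//B3LYP-D3(BJ)/def2-SVP in the gas phase. Going from B3LYP-D3(BJ)/def2-SVP to B3LYP/6-31G(d)//B3LYP-D3(BJ)/def2-SVP, in electronic energy in the gas phase, raises the barrier, counted from the separated molecules, by 6.4 kcal/mol. The last single point pairs another functional with the basis set of the first single point, and it yields a 22.2 kcal/mol barrier in electronic energy above the separated molecules at M06-2X/def2-TZVP//B3LYP-D3(BJ)/def2-SVP in the gas phase. Its reaction energy is a -27.0 kcal/mol reaction energy in electronic energy between the separate, relaxed molecules of the two sides at M06-2X/def2-TZVP//B3LYP-D3(BJ)/def2-SVP in the gas phase. Going from B3LYP-D3(BJ)/def2-SVP to M06-2X/def2-TZVP//B3LYP-D3(BJ)/def2-SVP, in electronic energy in the gas phase, raises the barrier, counted from the separated molecules, by 9.4 kcal/mol.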